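Bonds to make in `C/[N:9]=[N+:4](\C)[N-:6]C(=O)C(F)(F)F.C1C[CH:7]=[CH:8]O1>>C[N:9]1[N:4](C)[N:6](C(=O)C(F)(F)F)[C@H:7]2CCO[C@@H:8]12`: N9-C8 and N6-C7. Nothing is lost outright, but N9-N4 drops to a single bond and C8-C7 drops to a single bond. As drawn, from left to right, this step is a 1,3-dipolar cycloaddition of an azimine to an alkene.

The azimine `C/[N:9]=[N+:4](\C)[N-:6]C(=O)C(F)(F)F` is an open chain of three nitrogens, N9, N4 and N6, with N4 in the middle. N9 is one chain end: it carries a methyl group and is double-bonded to N4. N4 carries the other methyl group and the formal positive charge. N6, the opposite end, carries the formal negative charge and a trifluoroacetyl group, attached through its carbonyl carbon, with the trifluoromethyl group on that carbon.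

The alkene `[CH:7]1=[CH:8]OCC1` is a ring of five atoms, one oxygen and four carbons, with its double bond between C8 and C7. Each of these two carbons has one hydrogen. C8 is bonded to the ring oxygen, and C7 to a ring methylene.

In the product `C[N:9]1[C@@H:8]2OCC[C@@H:7]2[N:6](C(=O)C(F)(F)F)[N:4]1C`, C8 holds the ring oxygen and N9, while C7 holds the ring methylene and N6. N9, N4, N6, C7 and C8 make up a new ring of five atoms, and it shares C8-C7 with the oxygen ring. N4 and N6 have no formal charge as drawn. C7 and C8 are drawn as stereocentres.

Each barrier stands above the separated molecules; barriers are told in electronic energy, at B3LYP-D3(BJ)/def2-SVP; no structure was relaxed in a solvent model: each such model acts on the gas-phase geometries as they are. In the gas phase this step's barrier is 3.1 kcal/mol; in a conductor-like polarizable continuum model of acetonitrile it is 8.7 kcal/mol: the change of medium shifts the barrier by +5.6 kcal/mol. Looking at all 203 counted steps of this class, the same change of medium shifts the barrier by +4.1 kcal/mol in the median, and by +1.7 kcal/mol to +6.3 kcal/mol in eight of ten; this step, itself counted, lies within that span. For a further step that belongs to this class, the estimate of the barrier in the conductor-like model of acetonitrile is the value in the gas phase plus 4.1 kcal/mol; the margin that goes with the estimate is 2.4 kcal/mol (so far does the span reach from its median); no error of a continuum model is in that margin, only the spread of the shift; the margin of this class is larger than half of its median shift (2.4 kcal/mol against 4.1 kcal/mol): in eight of ten counted steps the barrier shifts the same way, by +1.7 kcal/mol at one end and +6.3 kcal/mol at the other. Carried out on this step, the rule gives 3.1 kcal/mol plus 4.1 kcal/mol, that is 7.2 kcal/mol; the barrier computed in the conductor-like model of acetonitrile is 8.7 kcal/mol; the two lie 1.5 kcal/mol apart, inside the margin; the barrier in the gas phase, left as it is, lies 5.6 kcal/mol from the value computed in the conductor-like model of acetonitrile. This step's gas-phase barrier is better taken from ωB97M-V/def2-TZVP, which on the same geometries gives 12.4 kcal/mol.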